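At the reactant end of the path, before any bond has started to change, there is one molecule, a cyclic ketone that bears an aryl group and a methyl group. From left to right, the reaction reads `C[C@H:8]1[CH:1]=[C:5](c2ccccc2F)[CH2:4][C:7]1=[O:6]>>C/[CH:8]=[CH:1]\[C:5](c1ccccc1F)=[CH2:4].[C-:7]#[O+:6]`. As drawn, from left to right, this step is a cheletropic loss of carbon monoxide from a cyclic ketone to a diene.

The reactant, `C[C@H:8]1[CH:1]=[C:5](c2ccccc2F)[CH2:4][C:7]1=[O:6]`, holds a five-membered ring of carbon atoms. The carbonyl carbon C7 carries O6 and is joined to C8 and C4. C8 bears a methyl group and one hydrogen, and it is the one stereocentre of the molecule as drawn. C8 is also joined to C1, which has one hydrogen and a double bond to C5. C5 bears the aryl group, a phenyl ring with fluorine on the position next to the point of attachment. C4 is a methylene group between C5 and C7, and this completes the circuit of the ring.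

The other end of the path holds two molecules: the diene `[CH2:4]=[C:5](/[CH:1]=[CH:8]\C)c1ccccc1F` and carbon monoxide, `[C-:7]#[O+:6]`. Two bonds break, C8-C7 and C4-C7, and both belong to C7, so this carbon departs from the skeleton with O6 still attached. C7-O6 is drawn as a double bond in the ketone and as a triple bond in carbon monoxide, which carries a formal negative charge on C7 and a formal positive charge on O6. No bond forms between atoms that are unbonded in the reactant. The remaining changes are changes of bond order in the carbon chain. C8-C1 rises to a double bond. C5-C4 rises to a double bond. C1-C5 drops to a single bond.

The diene therefore runs C8, C1, C5, C4, with a methylene end at C4. Its C8-C1 double bond is drawn with the methyl group and C5 on the same side. Of the two carbons that part from C7, C8 carries the methyl group, while C4 carries two hydrogens and no other group. The aryl group stands on C5, which is bonded to C4 and C1 and has no bond to C7.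

At B3LYP-D3(BJ)/def2-SVP in the gas phase: electronic energies, counted from the minimum at the reactant end of the path; a bond's progress is the share made of its change in Wiberg bond order between the path's two ends. The step has a barrier of 59.1 kcal/mol and a reaction energy of +31.4 kcal/mol. The saddle point in numbers: C8-C7 2.13 Å (bond order 0.39) and C4-C7 2.15 Å (bond order 0.39). There the two breaking bonds have come 60% of their way on the mean; in its class, 333 steps computed alike, the median is 58% and eight of ten lie between 56% and 60%: this step lies at the upper edge of that span. Up to a reaction energy of +28.4 kcal/mol, their median, these steps make up the less uphill half, with saddle points at a median of 57%; the other half at 58%: in this class the two halves do not part clearly; this step is of the more uphill half. Over 87 classes computed alike the classes' saddle points lie at a median of 27% in the most downhill third of the classes, by their median reaction energies (-107.9 kcal/mol to -31.5 kcal/mol), of 39% in the middle third and of 51% in the third at the uphill end (-9.5 kcal/mol to +39.7 kcal/mol); this step's class, at +28.4 kcal/mol, stands in the last third; for related steps textbooks know this direction, the more downhill the earlier the saddle point, as the Hammond postulate. With the geometries unchanged, a better level, ωB97M-V/def2-TZVP, gives this step a reaction energy of +26.4 kcal/mol. At ωB97M-V/def2-TZVP the median reaction energy for this step's class would be about +24 kcal/mol in place of +28.4 kcal/mol.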